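Faced with `N#C[C:8]1=[C:3](c2ccccc2)[O:1][C:6](=[O:10])[C:5]1=[O:2]>>N#C[C:8]([C:3](c1ccccc1)=[O:1])=[C:5]=[O:2].[C-:6]#[O+:10]`, the forecaster reasoned that C6 would leave the ring and carry O10 away as a diatomic fragment. It expected C5 to keep O2 and become the central carbon of a ketene, and it expected O1 to stay on C3 as a ketone oxygen.

The step drawn here, read from left to right, is a loss of carbon monoxide from a furan-2,3-dione to an alpha-oxoketene.

What do the structures show? The five-membered ring holds O1, C3, C8, C5 and C6. C6 carries O10 and C5 carries O2, while C3 bears the phenyl group and C8 bears the cyano group. As drawn, O1-C6 breaks and C6-C5 breaks, so C6 is cut from the ring on both sides. On the right, O1-C3 rises to a double bond, C5-C8 rises to a double bond, C6-O10 rises to a triple bond, and C8-C3 drops to a single bond.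

How far should each bond stretch at the top of the climb? The forecaster reasoned that the link between the two carbonyl carbons C6 and C5 should be weak already in the reactant and should stretch the most. The forecaster assumed that the ester-like link O1-C6 would stretch somewhat less. It pictured that bond as clearly breaking all the same.

What should help the step along? The forecaster argued that the cyano group on C8 should stabilize the developing ketene. The phenyl group on C3 was expected to conjugate with the new carbonyl at O1. The forecaster reasoned that opening the ring and releasing a very stable diatomic would lower the barrier as well. The forecaster inferred a single figure for the barrier from these points.

Where should the saddle point lie? The forecaster judged that neither breaking bond would be intact there and that neither would be completely gone. It assumed that the step would be roughly thermoneutral in electronic energy. It concluded that the transition state would lie near the middle of the path.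

The calculation now takes up the same questions, beginning with the geometry around C6. The optimised reactant has O1-C6 at 1.40 Å at the reactant end of the path, and the saddle point has O1-C6 at 2.19 Å at the transition state. The forecast of 1.92 Å for O1-C6 was 0.27 Å too short.

The ring also contains C6-C5 at 1.55 Å at the reactant end of the path, and the saddle point has C6-C5 at 2.19 Å at the transition state. On the link between the two carbonyl carbons, the forecast of 2.05 Å for C6-C5 was 0.14 Å too short, which counts as a hit. The guess that C6-C5 would stretch the most does not hold, as O1-C6 lengthens more.

What does it cost to reach this structure? Unless something else is named, barriers are counted from the minimum at the reactant end of the path and given in electronic energy, in the gas phase, at ωB97M-V/def2-TZVP//B3LYP-D3(BJ)/def2-SVP. Keeping the structures of the saddle point and of the minima on both sides as B3LYP-D3(BJ)/def2-SVP gave them, the barrier in electronic energy above the minimum at the reactant end of the path in the gas phase is 32.8 kcal/mol at B3LYP-D3(BJ)/def2-SVP, 28.8 kcal/mol at B3LYP-D3(BJ)/def2-TZVP, 32.6 kcal/mol at M06-2X/6-31G(d), 32.3 kcal/mol at ωB97X-D/def2-TZVP and 29.5 kcal/mol at ωB97M-V/def2-TZVP. The blind forecast of 30.0 kcal/mol for the barrier in electronic energy above the minimum at the reactant end of the path at ωB97M-V/def2-TZVP//B3LYP-D3(BJ)/def2-SVP in the gas phase was 0.5 kcal/mol too high, which counts as a hit.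

How does the barrier respond to a surrounding continuum? The barrier, counted from the reactant at its lowest located minimum, rises by 2.9 kcal/mol on the way from the gas phase into the SMD (solvation model based on density) continuum model of toluene, at B3LYP-D3(BJ)/def2-SVP, in electronic energy. The barrier, counted from the reactant at its lowest located minimum, rises by 4.3 kcal/mol on the way from the gas phase into the SMD (solvation model based on density) continuum model of acetonitrile, at B3LYP-D3(BJ)/def2-SVP, in electronic energy.

What separates the two ends of the path? The calculation places between them a reaction energy that comes to 15.3 kcal/mol between the minima at the two ends of the path, in electronic energy at ωB97M-V/def2-TZVP//B3LYP-D3(BJ)/def2-SVP in the gas phase. At this level, the step between these minima is more uphill than the roughly thermoneutral one that the forecaster assumed.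

Where on the path does the saddle point stand? Bond orders are Wiberg bond orders in the IAO basis and charges are IAO charges, at B3LYP-D3(BJ)/def2-SVP. The two breaking bonds appear there as O1-C6 with a bond order of 0.17 at the transition state and C6-C5 with a bond order of 0.27. The ring bonds around them show O1-C3 with a bond order of 1.66, C5-C8 with a bond order of 1.39 and C8-C3 with a bond order of 1.08. The two carbonyl groups show C6-O10 with a bond order of 2.44 and C5-O2 with a bond order of 2.04.

The atoms tell their part through their charges. The carbon that leaves passes from C6 with a charge of 0.47 e at the reactant end of the path to C6 with a charge of 0.25 e at the transition state. Its ring neighbour passes from C5 with a charge of 0.30 e at the reactant end of the path to C5 with a charge of 0.47 e at the transition state. The ring oxygen passes from O1 with a charge of -0.30 e at the reactant end of the path to O1 with a charge of -0.40 e at the transition state.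

The path has a single stage, and along the path C6-C5 lags behind O1-C6. O1-C6 has made 83% of its change in bond order at the transition state, and C6-C5 has made 69% of its change in bond order. On average the two breaking bonds stand at 76% of their change in bond order. The blind forecast that the transition state would be central does not hold: this is a late transition state.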